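Look at the reaction as drawn: `CC(C)/[CH:3]=[S+:7]/[O-:8].Brc1ccc([CH:4]=[CH2:5])cc1>>CC(C)[C@@H:3]1[S:7][O:8][CH2:5][C@@H:4]1c1ccc(Br)cc1`. Two bonds have to be made, C3-C4 and O8-C5. What gives way? Nothing breaks outright, yet C3-S7 drops to a single bond and C4-C5 drops to a single bond. C3, C4, C5, O8 and S7 end up in a five-membered ring. As drawn, from left to right, this step is a 1,3-dipolar cycloaddition of a sulfine (a thiocarbonyl oxide) to an alkene. The saddle point you are after is endo, and its reacting atoms form a ring of five atoms.

Now ask how high the barrier is. Ask too which kind of energy you mean, and from which zero you count. Do those choices move the number, and by how much?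

Here is your convention: the level is ωB97M-V/def2-TZVP//B3LYP-D3(BJ)/def2-SVP in the gas phase and the energies are given in electronic energy, unless something else is named; a barrier is counted from the separated molecules. On that convention the saddle point carries a 16.8 kcal/mol barrier in electronic energy above the separated molecules at ωB97M-V/def2-TZVP//B3LYP-D3(BJ)/def2-SVP in the gas phase. That bare electronic figure is your first rung. Zero-point energy is the energy of vibration that a molecule keeps even in its lowest vibrational state. Put it in and you arrive at an 18.4 kcal/mol barrier in electronic energy with zero-point energy above the separated molecules at ωB97M-V/def2-TZVP//B3LYP-D3(BJ)/def2-SVP in the gas phase. What do you read on the next rung? You read a 17.6 kcal/mol barrier in enthalpy above the separated molecules at ωB97M-V/def2-TZVP//B3LYP-D3(BJ)/def2-SVP in the gas phase. Then comes free energy, and the calculation places a 32.5 kcal/mol barrier in free energy (harmonic, 1 atm) above the separated molecules at ωB97M-V/def2-TZVP//B3LYP-D3(BJ)/def2-SVP in the gas phase there. How do the low modes enter? Treated after Grimme, they give a 33.2 kcal/mol barrier in free energy (low modes after Grimme, 1 atm) above the separated molecules at ωB97M-V/def2-TZVP//B3LYP-D3(BJ)/def2-SVP in the gas phase. And the standard state? Move it and you meet a 30.6 kcal/mol barrier in free energy (harmonic, 1 M) above the separated molecules at ωB97M-V/def2-TZVP//B3LYP-D3(BJ)/def2-SVP in the gas phase. The Grimme treatment with that same standard state brings a 31.3 kcal/mol barrier in free energy (low modes after Grimme, 1 M) above the separated molecules at ωB97M-V/def2-TZVP//B3LYP-D3(BJ)/def2-SVP in the gas phase.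

So far every count has begun at the separated molecules. Where else can you begin? The two partners also form a complex, and that gives you a second zero. Counted from it, the saddle point has a 24.3 kcal/mol barrier in electronic energy above the complex of the two partners at ωB97M-V/def2-TZVP//B3LYP-D3(BJ)/def2-SVP in the gas phase. The same complex serves as the zero for a 27.9 kcal/mol barrier in free energy (harmonic, 1 M) above the complex of the two partners at ωB97M-V/def2-TZVP//B3LYP-D3(BJ)/def2-SVP in the gas phase. How far apart do the two zeros lie? Counted from the complex of the two partners the barrier in electronic energy at B3LYP-D3(BJ)/def2-SVP in the gas phase is 11.2 kcal/mol higher than counted from the separated molecules. The depth of the complex is no sharp number here: in a double-zeta basis close partners borrow each other's basis functions, and that lowers both the complex and the transition state by a few kcal/mol against the separated molecules.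

Where does the step lead? The step has a reaction energy in electronic energy between the minima at the two ends of the path at ωB97M-V/def2-TZVP//B3LYP-D3(BJ)/def2-SVP in the gas phase that comes to -23.0 kcal/mol. It also has a reaction energy in electronic energy between the minima at the two ends of the path at B3LYP-D3(BJ)/def2-SVP in the gas phase that comes to -28.7 kcal/mol.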